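Before any number is trusted, it pays to settle what the four paths share. All of them start from the diene `N#C/[CH:4]=[CH:9]\[CH:7]=[CH2:5]` and the alkene `N#C/[CH:8]=[CH:3]/Cl`. In the diene C4 bears a cyano group and C5 is the methylene end. In the alkene C8 bears a cyano group and C3 bears the chlorine. In every path the reacting atoms form a ring of six atoms at the transition state, and every product is a cyclohexene with two cyano groups and one chlorine on the ring.

Where do the paths part? There are two ways to pair the ends. In the meta paths C5-C8 forms and C4-C3 forms, as in `N#C/[CH:4]=[CH:9]\[CH:7]=[CH2:5].N#C/[CH:8]=[CH:3]/Cl>>N#C[C@H:4]1[CH:9]=[CH:7][CH2:5][C@@H:8](C#N)[C@@H:3]1Cl`. In the ortho paths C5-C3 forms and C4-C8 forms, as in `N#C/[CH:4]=[CH:9]\[CH:7]=[CH2:5].N#C/[CH:8]=[CH:3]/Cl>>N#C[C@H:4]1[CH:9]=[CH:7][CH2:5][C@H:3](Cl)[C@H:8]1C#N`. Each pairing comes in an exo and an endo shape, which gives four products: exo meta `N#C[C@@H]1CC=C[C@H](C#N)[C@H]1Cl`, exo ortho `N#C[C@H]1[C@@H](C#N)C=CC[C@@H]1Cl`, endo ortho `N#C[C@H]1[C@H](C#N)C=CC[C@@H]1Cl` and endo meta `N#C[C@H]1C=CC[C@H](C#N)[C@H]1Cl`. Three questions are open. How far have the new bonds come at each saddle point? Do the two new bonds of a path keep pace? How high is each barrier?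

A word on terms is needed at this point: by bond order is meant the Wiberg bond order in the IAO basis, by charge the IAO charge, at B3LYP-D3(BJ)/def2-SVP. Take the exo meta path. There the two forming bonds have made 37% of their change in bond order on average at the transition state of the exo meta path, and C5-C8 and C4-C3 are about equally far along at the transition state of the exo meta path. On to the exo ortho path, where the two forming bonds have made 37% of their change in bond order on average at the transition state of the exo ortho path, and at the transition state of the exo ortho path, C5-C3 is further along than C4-C8. For the endo ortho path, the two forming bonds have made 37% of their change in bond order on average at the transition state of the endo ortho path. For the endo meta path, the two forming bonds have made 37% of their change in bond order on average at the transition state of the endo meta path. As for the position along the way, the transition state is early in all four paths.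

What has to be fixed before an energy means anything? The convention: the level is ωB97M-V/def2-TZVP//B3LYP-D3(BJ)/def2-SVP in the gas phase and the energies are given in electronic energy, unless something else is named; a barrier is counted from the separated molecules. The exo meta path has a barrier on the exo meta path of 25.3 kcal/mol in electronic energy above the separated molecules at ωB97M-V/def2-TZVP//B3LYP-D3(BJ)/def2-SVP in the gas phase. The exo ortho path comes to a barrier on the exo ortho path of 27.7 kcal/mol in electronic energy above the separated molecules at ωB97M-V/def2-TZVP//B3LYP-D3(BJ)/def2-SVP in the gas phase. The endo ortho path shows a barrier on the endo ortho path of 24.8 kcal/mol in electronic energy above the separated molecules at ωB97M-V/def2-TZVP//B3LYP-D3(BJ)/def2-SVP in the gas phase. The endo meta path has a barrier on the endo meta path of 26.3 kcal/mol in electronic energy above the separated molecules at ωB97M-V/def2-TZVP//B3LYP-D3(BJ)/def2-SVP in the gas phase. How wide is the spread? The four values span a range of 2.9 kcal/mol between the lowest and the highest value of the barrier in electronic energy above the separated molecules at ωB97M-V/def2-TZVP//B3LYP-D3(BJ)/def2-SVP in the gas phase in the series, and the highest barrier in electronic energy above the separated molecules at ωB97M-V/def2-TZVP//B3LYP-D3(BJ)/def2-SVP in the gas phase in the series is 27.7 kcal/mol, on the exo ortho path.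

What does a change of shape do within the ortho pairing? In the calculation, from the endo ortho path to the exo ortho path the barrier in electronic energy above the separated molecules at ωB97M-V/def2-TZVP//B3LYP-D3(BJ)/def2-SVP in the gas phase goes up by 2.9 kcal/mol, from 24.8 kcal/mol to 27.7 kcal/mol. What does a change of pairing do within the endo shape? Here from the endo meta path to the endo ortho path the barrier in electronic energy above the separated molecules at ωB97M-V/def2-TZVP//B3LYP-D3(BJ)/def2-SVP in the gas phase goes down by 1.5 kcal/mol, from 26.3 kcal/mol to 24.8 kcal/mol. And within the exo shape, the barrier in electronic energy above the separated molecules at ωB97M-V/def2-TZVP//B3LYP-D3(BJ)/def2-SVP in the gas phase on the exo ortho path, 27.7 kcal/mol, is higher than that on the exo meta path, 25.3 kcal/mol.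

Do the products tell the paths apart? The exo meta path has a reaction energy on the exo meta path of -42.2 kcal/mol in electronic energy between the separate, relaxed molecules of the two sides at ωB97M-V/def2-TZVP//B3LYP-D3(BJ)/def2-SVP in the gas phase. The exo ortho path has a reaction energy on the exo ortho path of -42.6 kcal/mol in electronic energy between the separate, relaxed molecules of the two sides at ωB97M-V/def2-TZVP//B3LYP-D3(BJ)/def2-SVP in the gas phase. The endo ortho path has a reaction energy on the endo ortho path of -41.5 kcal/mol in electronic energy between the separate, relaxed molecules of the two sides at ωB97M-V/def2-TZVP//B3LYP-D3(BJ)/def2-SVP in the gas phase. The endo meta path has a reaction energy on the endo meta path of -42.7 kcal/mol in electronic energy between the separate, relaxed molecules of the two sides at ωB97M-V/def2-TZVP//B3LYP-D3(BJ)/def2-SVP in the gas phase.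

What sets the saddle points apart, if the mean progress is the same figure throughout? One measure is the synchronicity. The four paths stand in rising order of the synchronicity at the transition state: the exo ortho path, 0.73; the endo ortho path, 0.80; the endo meta path, 0.88; the exo meta path, 0.99. Another is the charge on the atoms that join. The exo meta saddle point has C5 with a charge of -0.22 e at the transition state of the exo meta path and C3 with a charge of -0.11 e. The endo ortho saddle point has C5 with a charge of -0.24 e at the transition state of the endo ortho path and C3 with a charge of -0.12 e.

That leaves the exo meta path and the endo ortho path to set side by side. Computed, the barrier in electronic energy above the separated molecules at ωB97M-V/def2-TZVP//B3LYP-D3(BJ)/def2-SVP in the gas phase of the exo meta path and that of the endo ortho path lie 0.5 kcal/mol apart, which counts as about the same. On the verdict, the endo ortho path and the exo meta path lie too close to name a winner.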